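A: The forecaster saw the two structures, the bonds that change, the level and the medium. It saw no number of the calculation.

B: Then show me what it saw.

A: The reaction as drawn is `c12c(C)c(c(F)cn1c(=O)c(c[c:4]2[CH:8]=[CH2:7])C(=O)O)N1CC[C@H](N)C1.C[N:5](C)[CH2:9]>>[CH:8]([c:4]1c2c(c(c(cn2c(c(c1)C(=O)O)=O)F)N1C[C@@H](N)CC1)C)[CH2:7][CH2:9][N:5](C)C`.

B: What can be read off that directly?

A: The substrate carries a vinyl group on C4, and its ring system bears a carboxylic acid, a ring carbonyl, a fluorine and a methyl group. In the radical, C9 is bonded to N5, which bears two methyl groups. C7-C9 forms between the radical carbon and the vinyl group's methylene end. C7-C8 becomes a single bond.

A: The change drawn is an attack of a carbon radical on the methylene carbon of a vinyl arene.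

B: What did the forecaster make of those partners?

A: The forecaster reasoned that the nitrogen lone pair next to C9 would make the radical strongly nucleophilic. It judged the ring to be electron-poor, with a fairly low acceptor orbital on its alkene. It reasoned that this polar match should lower the barrier. The forecaster reasoned that the ring would delocalise the unpaired electron left on C8.

B: Did it expect anything to work against that?

A: It thought the vinyl group at C4 might be twisted out of the ring plane. That twist should weaken conjugation and give C8 less help at the saddle point. The forecaster expected the two partners to lose part of their mutual binding at the saddle point, and that should add to the barrier.

B: And what shape of transition state did it picture?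

A: It expected a clearly exothermic step, since a carbon-carbon sigma bond would replace a pi bond. It expected an early transition state because the step should be exothermic and polar-assisted. The forecaster concluded with one value for the barrier and one for the C7-C9 distance.

B: What stands against those two values?

A: The structures and energies were computed with a neural network potential, OrbMol v2. Gas-phase electronic energy is meant, measured from the complex of both partners.

B: How large is the barrier?

A: The calculation arrives at a barrier that comes to 8.2 kcal/mol. The blind forecast of 6.0 kcal/mol for the barrier lies 2.2 kcal/mol under the calculated value. One arrangement and conformer of the partners was followed, and a lower one is not ruled out.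

B: And the energy of the whole step?

A: The step comes with a reaction energy of -19.8 kcal/mol between the minima at either end.

B: Now the geometry. What are the distances on each side?

A: On one side stand a C7-C8 distance of 1.33 Å at the path's reactant end, a C8-C4 distance of 1.48 Å at the reactant end of the path and an N5-C9 distance of 1.37 Å at the start of the path. On the other side stand a C7-C9 distance of 1.55 Å at the product end of the path and a C7-C8 distance of 1.49 Å in the path's last minimum. Alongside them are a C8-C4 distance of 1.40 Å in the path's last minimum and an N5-C9 distance of 1.45 Å at the path's product end.

B: And between those two sides, at the saddle point?

A: The structure there has a C7-C8 distance of 1.36 Å at the saddle point, a C8-C4 distance of 1.46 Å at the saddle point and an N5-C9 distance of 1.38 Å in the transition state.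

B: What about the contact between the partners?

A: It appears as a C7-C9 distance of 2.26 Å at the saddle. The forecast of 2.37 Å for C7-C9 is 0.11 Å longer than the calculated value. The potential imitates ωB97M-V in def2-TZVPD.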